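The forecaster thought of a cycloreversion on seeing this six-membered unsaturated lactone: the ring would lose carbon dioxide and unfold into a conjugated diene. The reactant is drawn as `O=[C:2]1[CH2:8][CH:6]=[C:5](C2CCCC2)[CH2:1][O:7]1`. In the ring, C2 is the carbonyl carbon, joined to O7 and C8, while C1 links O7 to C5, and C5 carries the cyclopentyl group and a double bond to C6. The bonds C8-C2 and C1-O7 break, and C2 leaves with both oxygens as carbon dioxide. C8-C6 and C5-C1 rise to double bonds, C6-C5 drops to a single bond, and O7-C2 gains double-bond character.

From these structures the height of the barrier was the first thing to estimate. The forecaster reasoned that the gain from carbon dioxide and from the conjugated diene would arrive mostly after the transition state. The cyclopentyl group was expected to have a small effect on the barrier, since it should take no direct part in the bond changes. Entropy should favour the fragmentation, but the forecaster judged that a cyclic transition state would limit the relief. The forecaster inferred a figure for the free-energy barrier from these considerations.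

The two breaking bonds were considered next. The forecaster reasoned that O7 could carry negative character as the carboxyl unit departed. It argued that stretching C1-O7 at the allylic C1 should be cheaper than stretching C8-C2 at the carbonyl carbon. The forecaster guessed a length for each of these two bonds at the transition state. The forecaster concluded that the transition state should be central, with both bonds stretched and the diene not yet conjugated.

The calculation can now speak to each of these items. Unless something else is named, an energy here is a free energy (low modes after Grimme, 1 M) at ωB97M-V/def2-TZVP on geometries from B3LYP-D3(BJ)/def2-SVP in the gas phase, and a barrier is counted from the reactant at its lowest located minimum. For the step as a whole, the calculation has a -9.8 kcal/mol reaction energy in free energy (low modes after Grimme, 1 M) between the separate, relaxed molecules of the two sides at ωB97M-V/def2-TZVP//B3LYP-D3(BJ)/def2-SVP in the gas phase. On the height of the climb, the barrier in free energy (low modes after Grimme, 1 M) above the reactant at its lowest located minimum in the gas phase, always with the saddle point and the minima on both sides as optimised at B3LYP-D3(BJ)/def2-SVP, comes to 38.7 kcal/mol at B3LYP-D3(BJ)/def2-SVP, 45.8 kcal/mol at M06-2X/def2-TZVP, 42.3 kcal/mol at ωB97X-D/6-311+G(d,p), 43.4 kcal/mol at ωB97X-D/def2-TZVP and 44.4 kcal/mol at ωB97M-V/def2-TZVP. The blind forecast of 34.0 kcal/mol for the barrier in free energy (low modes after Grimme, 1 M) above the reactant at its lowest located minimum at ωB97M-V/def2-TZVP//B3LYP-D3(BJ)/def2-SVP in the gas phase lies 10.4 kcal/mol under the calculated value.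

The saddle point itself has a single imaginary frequency of 559i cm-1. C8-C2 makes up 60% of the stretching of the two breaking bonds in the imaginary mode, and C1-O7 makes up 40% of the stretching of the two breaking bonds in the imaginary mode.

For the bond from C8 to the carbonyl carbon, the optimised structures have C8-C2 measuring 1.52 Å at the reactant end of the path and C8-C2 measuring 1.77 Å at the transition state. The forecast of 2.25 Å for C8-C2 is 0.48 Å longer than the calculated value.

For the bond from C1 to O7, they have C1-O7 measuring 1.43 Å at the reactant end of the path and C1-O7 measuring 2.17 Å at the transition state. The forecast of 2.05 Å for C1-O7 is 0.12 Å shorter than the calculated value and counts as a hit.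

Lengths are one measure of the structure, and bond orders are another. By bond order is meant the Wiberg bond order in the IAO basis, by charge the IAO charge, at B3LYP-D3(BJ)/def2-SVP. The two breaking bonds appear as C8-C2 with a bond order of 0.61 at the transition state and C1-O7 with a bond order of 0.29. Elsewhere in the ring, the calculation has C8-C6 with a bond order of 1.30, C5-C1 with a bond order of 1.47 and O7-C2 with a bond order of 1.51. The sixth ring bond to consider appears as C6-C5 with a bond order of 1.39.

What remains is the position of the saddle point along the path. Along the path the bonds change in one stage. C8-C2 stands at 36% of its change in bond order at the transition state, and C1-O7 stands at 69% of its change in bond order. The two breaking bonds have made 53% of their change in bond order on average. The blind forecast that the transition state would be central holds: this is a central transition state.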